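Look at the two molecules before anything else. The diene `C[C:9]([CH:7]=[CH2:2])=[CH2:1]` has four conjugated carbons, C1, C9, C7 and C2, and a methyl group sits on C9, the neighbour of the C1 methylene end. The other end, C2, is attached to C7, which carries only hydrogen. The partner `O=C1OCC[C:4]1=[CH2:6]` is a lactone ring of five atoms with a methylene group, C6, standing outside the ring. C4, the ring carbon of that double bond, sits next to the ester carbonyl.

Which bonds can form? In the para paths, C2-C4 forms and C1-C6 forms, giving `C[C:9]1=[CH:7][CH2:2][C@@:4]2(CCOC2=O)[CH2:6][CH2:1]1`. In the meta paths, C2-C6 forms and C1-C4 forms, giving `CC1=CCC[C@@]2(CCOC2=O)C1`. Each pairing goes by an endo and an exo name, and that makes four paths, each through a ring of six reacting atoms.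

What would you expect from the drawings alone? The forecaster reasoned that the carbonyl draws density out of the dienophile and that the diene would donate. It thought that the methyl group would enrich the C1 end above the C2 end. It reasoned that C6 would be the poorer end of the dienophile, so the pairing of C1 with C6 should be the best match. The quaternary C4 was also expected to sit more comfortably beside C2 than on the methyl side. The forecaster argued that para would come below meta by a clear gap. It thought that an endo approach would let the carbonyl interact with the developing system of the diene, and it expected endo below exo by a narrower margin.

A word on conventions now: the level is ωB97M-V/def2-TZVP//B3LYP-D3(BJ)/def2-SVP in the gas phase and the energies are given in electronic energy, unless something else is named; a barrier is counted from the separated molecules. The ranking of the four: the blind forecast that the barriers would rise in the order the endo para path, the exo para path, the endo meta path and the exo meta path stays open: the calculation does not settle it: in rising order of the barrier in electronic energy above the separated molecules at ωB97M-V/def2-TZVP//B3LYP-D3(BJ)/def2-SVP in the gas phase: the endo para path, 17.9 kcal/mol, and the exo meta path, 17.9 kcal/mol, and the endo meta path, 18.0 kcal/mol, and the exo para path, 18.0 kcal/mol, about the same.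

Now follow each path to its saddle point. You need one definition here: bond orders are Wiberg bond orders in the IAO basis, at B3LYP-D3(BJ)/def2-SVP. Take the endo para path, where C1-C6 at the transition state of the endo para path, 2.07 Å, is shorter than C2-C4, 2.53 Å. How far have these two bonds come? C1-C6 has made 46% of its change in bond order at the transition state of the endo para path, and C2-C4 has made 24% of its change in bond order.

Turn to the endo meta path, whose optimised structure has 2.09 Å for C2-C6 and 2.50 Å for C1-C4 at the transition state of the endo meta path. There C2-C6 has made 45% of its change in bond order, while C1-C4 has made 25% of its change in bond order.

The exo meta path comes next, and C2-C6 at the transition state of the exo meta path, 2.10 Å, is shorter than C1-C4, 2.47 Å. In bond order terms, at the transition state of the exo meta path, C2-C6 is further along than C1-C4.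

For the exo para path, C2-C4 at the transition state of the exo para path, 2.53 Å, is longer than C1-C6, 2.09 Å. Here too at the transition state of the exo para path, C2-C4 is less advanced than C1-C6.

Where on the way from reactants to product do these saddle points lie? In the calculation, the transition state is early in all four paths.

What about the products? The computed values run in rising order of the reaction energy in electronic energy between the separate, relaxed molecules of the two sides at ωB97M-V/def2-TZVP//B3LYP-D3(BJ)/def2-SVP in the gas phase: the endo meta path, -48.5 kcal/mol, and the exo meta path, -48.5 kcal/mol, and the endo para path, -48.2 kcal/mol, and the exo para path, -48.2 kcal/mol, about the same.

Back to the barriers, then. Across the four paths the calculation finds a range of 0.1 kcal/mol between the lowest and the highest value of the barrier in electronic energy above the separated molecules at ωB97M-V/def2-TZVP//B3LYP-D3(BJ)/def2-SVP in the gas phase in the series. For two of them in particular, the barrier in electronic energy above the separated molecules at ωB97M-V/def2-TZVP//B3LYP-D3(BJ)/def2-SVP in the gas phase of the exo meta path and that of the endo para path lie 0.0 kcal/mol apart, which counts as about the same. As for a verdict, the endo para path and the exo meta path lie too close to name a winner.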